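`C[S@:9]([CH2:7][C:1](C=O)=[CH2:3])=[O:2]>>C[S:9][O:2][CH2:3][C:1](C=O)=[CH2:7]`

`C[S@:9]([CH2:7][C:1](c1cccc(Cl)c1)=[CH2:3])=[O:2]>>C[S:9][O:2][CH2:3][C:1](c1cccc(Cl)c1)=[CH2:7]`

Each of the two reactions drawn here, read from left to right, is a [2,3]-sigmatropic rearrangement of an allylic sulfoxide or selenoxide (the Mislow-Evans type).

Both reactions start from the same frame, an allyl methyl sulfoxide. Sulfur S9 carries a methyl group, the oxygen O2 and the methylene carbon C7; C7 is joined to C1, and C1 is double-bonded to the terminal methylene carbon C3. In both reactions, the new bond C3-O2 forms and C7-S9 breaks in the same step. In the drawing, C1-C7 rises to a double bond, C3-C1 drops to a single bond, and S9-O2 drops to a single bond. The one group that is changed stands on C1. In the formyl member, C1 bears an aldehyde group through its carbonyl carbon; in the 3-chlorophenyl member, it bears a benzene ring with chlorine meta to the point of attachment. C1 neither gains nor loses a neighbour in the drawing; it is next to both C3 and C7, the atoms that gain and lose a bond. The products are allyl sulfenate esters: S9 keeps its methyl group and has a single bond to O2, O2 is bonded to C3, and C1 bears its group, with C7 as the terminal methylene carbon.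

Both media use one set of geometries, optimised in the gas phase; which barrier is the lower is said only for gaps over 1.0 kcal/mol; every barrier below is an electronic energy at B3LYP-D3(BJ)/def2-SVP; either member's barrier starts from the reactant at its lowest located minimum.

The barriers in the gas phase are 13.2 kcal/mol for the formyl member and 12.1 kcal/mol for the 3-chlorophenyl member; the gap is 1.1 kcal/mol, and the lower barrier is the 3-chlorophenyl member's.

In a conductor-like polarizable continuum model of acetonitrile one finds a barrier of 15.0 kcal/mol for the formyl member and of 15.5 kcal/mol for the 3-chlorophenyl member; at 0.5 kcal/mol apart the two are too close to call.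

With the change of medium the formyl member's barrier moves by +1.8 kcal/mol and the 3-chlorophenyl member's by +3.4 kcal/mol; taken as the 3-chlorophenyl member's barrier less the formyl member's, the gap is -1.1 kcal/mol in the gas phase and +0.5 kcal/mol in the conductor-like model of acetonitrile, a move of 1.6 kcal/mol.

Across 155 counted pairs of 130 reactions in this class, a barrier's move has a median size of 2.7 kcal/mol, a gap's move one of 0.5 kcal/mol, and eight of ten gaps move by no more than 1.4 kcal/mol; 99 of the pairs have a gap that is called in the gas phase: in the conductor-like model of acetonitrile the order is kept in 83 of these, turned round in none and too close to call in 16; this pair is among those counted.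

If a further pair of this class is in question, the estimate of the gap in the conductor-like model of acetonitrile is the gap in the gas phase, to within 1.4 kcal/mol in eight cases of ten; a single barrier is another matter: its median move, 2.7 kcal/mol, is at least twice the gap's, 0.5 kcal/mol; what is counted is what the change of medium does to a pair's gap, not the error of the continuum model.

This pair's own move of the gap, 1.6 kcal/mol, lies beyond the 1.4 kcal/mol that covers eight cases of ten; the 3-chlorophenyl member has the lower barrier in the gas phase; in the conductor-like model of acetonitrile the two are too close to call.

How often such an estimate holds was counted on some computed cases of the class; for further cases it may hold less often.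

A basis as small as def2-SVP describes oxidised sulfur poorly. Outside that comparison, on the same geometries, the more reliable ωB97M-V/def2-TZVP gives gas-phase barriers of 24.2 kcal/mol for the formyl member and 24.8 kcal/mol for the 3-chlorophenyl member. By those values the two barriers are too close to rank. In acetonitrile, by the same solvent shifts as above, they become 26.0 kcal/mol for the formyl member and 28.2 kcal/mol for the 3-chlorophenyl member, so there the formyl member has the lower barrier.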